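The bonds, then. In `C[Si](C)(C)C[C:8]#[N+:3][N-:6][C:4](C)=[CH2:7]>>C[Si](C)(C)C[C:8]1=[N:3][N:6]=[C:4](C)[CH2:7]1`, C8-C7 forms. I see no bond that breaks outright. C8-N3 drops to a double bond. C4-C7 drops to a single bond. N6-C4 rises to a double bond. N3 carries the formal plus and N6 the formal minus. C8 bears the trimethylsilylmethyl group, C4 bears a methyl group, and C7 is a methylene end. The new bond closes a five-membered ring.

The step drawn here, read from left to right, is a 1,5-electrocyclisation of an N-vinyl nitrile imine.

Now I have my questions. How far apart are C8 and C7 at the saddle point? How much of C8-C7 exists there? What has happened to the other bonds by then? Where on the path does that place the saddle point? How high is it, and where does the step end? I take them in that order.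

I need a measure for the bonds. By bond order is meant the Wiberg bond order in the IAO basis, by charge the IAO charge, at B3LYP-D3(BJ)/def2-SVP. I begin at the saddle point, which shows a C8-C7 distance of 2.41 Å at the transition state and a bond order of 0.31 for C8-C7. The finished ring has a C8-C7 distance of 1.51 Å at the product end of the path. Now I place the new bond on its way. C8-C7 has covered 25% of the way to its product bond order at the transition state.

Next come the three bonds whose drawn order must change. The saddle point has a bond order of 2.01 for C8-N3, a bond order of 1.53 for C4-C7 and a bond order of 1.32 for N6-C4. I also check N6-N3, drawn single on both sides. There I find a bond order of 1.32 for N6-N3.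

Has charge moved on the two carbons that bond? For C8, I set a charge of 0.01 e on C8 at the reactant end of the path beside a charge of 0.07 e on C8 at the transition state. For C7, I set a charge of -0.39 e on C7 at the reactant end of the path beside a charge of -0.40 e on C7 at the transition state.

I commit to the placing. The transition state is early. And the route? The path has a single stage.

Now the height. The level is ωB97X-D/def2-SVP//B3LYP-D3(BJ)/def2-SVP in the gas phase and the energies are given in free energy (low modes after Grimme, 1 M), unless something else is named; a barrier is counted from the minimum at the reactant end of the path. The climb comes out as a 16.2 kcal/mol barrier at ωB97X-D/def2-SVP//B3LYP-D3(BJ)/def2-SVP in the gas phase, in free energy (low modes after Grimme, 1 M), above the minimum at the reactant end of the path. Does surrounding the molecule with a continuum change the climb? The barrier, counted from the reactant at its lowest located minimum, moves by 0.7 kcal/mol, which counts as about the same, on the way from the gas phase into the SMD (solvation model based on density) continuum model of acetonitrile, at B3LYP-D3(BJ)/def2-SVP, in electronic energy. Where does the step end? It closes with a -44.1 kcal/mol reaction energy at ωB97X-D/def2-SVP//B3LYP-D3(BJ)/def2-SVP in the gas phase, in free energy (low modes after Grimme, 1 M), between the minima at the two ends of the path.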